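`COC(=O)[C@@H:7]([CH3:9])[S@:1](C)=[O:3]`

Here are the bonds to watch, H9-O3, H9-C9 and C7-S1, in the reaction as drawn: `COC(=O)[C@@H:7]([CH3:9])[S@:1](C)=[O:3]>>COC(=O)[CH:7]=[CH2:9].C[S:1][OH:3]`. The step drawn here, read from left to right, is a sulfoxide syn elimination. What is the reactant? You have a methyl ester in which C7 carries the ester group, one hydrogen, the methyl carbon C9 and the sulfur S1. S1 bears O3 and a methyl group, and the drawing gives both C7 and S1 a defined configuration. Which hydrogen leaves its carbon? H9, one of the three on C9, passes to O3: H9-C9 breaks and H9-O3 forms. What happens at C7? C7-S1 breaks, and C9-C7 rises to a double bond, while S1-O3 drops to a single bond. What do you get? You get two molecules: methyl acrylate, with C9 as a methylene end, and methanesulfenic acid, in which S1 bears a methyl group and O3, and O3 bears the former H9. Every barrier here is an electronic energy at B3LYP-D3(BJ)/def2-SVP; a solvent model enters by single points alone, on the geometries optimised in the gas phase; a barrier is counted from the reactant at its lowest located minimum. For this step a barrier of 21.4 kcal/mol in a conductor-like polarizable continuum model of acetonitrile stands beside one of 20.6 kcal/mol in the SMD (solvation model based on density) continuum model of acetonitrile, a shift of -0.8 kcal/mol with the change of model. Looking at all 96 counted steps of this class, the barrier shifts by a median of -0.8 kcal/mol, in eight of ten steps by -1.0 kcal/mol to -0.4 kcal/mol; this step, itself counted, lies within that span. As for a further step of this class, the barrier in the SMD model of acetonitrile is estimated as the one in the conductor-like model of acetonitrile less 0.8 kcal/mol, in most cases within 0.4 kcal/mol, the span's greatest distance from the median; that margin is on the change of model alone. Put to this step, the rule gives 21.4 kcal/mol less 0.8 kcal/mol, or 20.6 kcal/mol: to the tenth the barrier computed in the SMD model of acetonitrile; without the 0.8 kcal/mol of the rule the gap is 0.8 kcal/mol.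

How often such an estimate holds was counted on some computed cases of the class; for further cases it may hold less often.

On the same geometries the more reliable ωB97M-V/def2-TZVP puts this step's gas-phase barrier 13.9 kcal/mol higher than B3LYP-D3(BJ)/def2-SVP does.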